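`F[B-:6](F)([CH2:2][CH:9]=[CH2:1])[N+:8](Cc1cccc(Cl)c1)=[CH2:7]`

Two fluorine atoms, an allyl group bound through its methylene end C2, and the nitrogen N8 sit on the boron B6 in the reaction `F[B-:6](F)([CH2:2][CH:9]=[CH2:1])[N+:8](Cc1cccc(Cl)c1)=[CH2:7]>>F[B:6](F)[N:8](Cc1cccc(Cl)c1)[CH2:7][CH2:1][CH:9]=[CH2:2]`. The step drawn here, read from left to right, is a transfer of the allyl group from boron to the imine carbon within the adduct of an allylborane with an imine, over a ring of six, giving an aminoborane. In the reactant `[CH2:1]=[CH:9][CH2:2][B-:6](F)(F)[N+:8](=[CH2:7])Cc1cccc(Cl)c1`, B6 carries a formal negative charge and N8 a formal positive charge. Besides B6, the nitrogen N8 bears a benzyl group, whose aromatic ring has a chlorine atom in the meta position, and it is doubly bonded to C7, a methylene carbon with no substituent. The allyl chain runs from C2 through C9, which carries one hydrogen, to the terminal methylene carbon C1, and C9 is doubly bonded to C1. In the step, C1-C7 forms, joining the terminal carbon of the allyl chain to the imine carbon. C2-B6 breaks, and the chain leaves boron. N8-C7 drops to a single bond. C1-C9 drops to a single bond, and C9-C2 rises to a double bond. At the saddle point the reacting atoms form a ring of six atoms with a chair shape. The product `[CH2:2]=[CH:9][CH2:1][CH2:7][N:8](Cc1cccc(Cl)c1)[B:6](F)F` carries no formal charges: B6 now bears its two fluorines and N8 alone, and the homoallyl chain on N8 ends in C2 as a new terminal methylene carbon. The geometries come from B3LYP-D3(BJ)/def2-SVP; the barriers, electronic energies in the gas phase, count from the reactant at its lowest located minimum. The barrier of this step: 8.9 kcal/mol at M06-2X/def2-TZVP; 9.5 kcal/mol at ωB97M-V/def2-TZVP; the move, +0.6 kcal/mol. In its class the 192 steps computed alike have a median move of +0.9 kcal/mol; eight of ten moves range from +0.5 kcal/mol to +1.2 kcal/mol: this step lies inside that span. Take what M06-2X/def2-TZVP gives for the barrier of a next step computed alike, add the class's median, and the result estimates the ωB97M-V/def2-TZVP barrier within an allowance of 0.4 kcal/mol: eight of ten or more of the steps counted came within the allowance. With nothing added this step's barriers at M06-2X/def2-TZVP and at ωB97M-V/def2-TZVP lie 0.6 kcal/mol apart; with the median added the sum reads 9.8 kcal/mol and misses by 0.3 kcal/mol: within the allowance. This step is itself among the 192 steps counted.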